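Bonds to make and break, read straight off the drawing: `C[N-:1][N+:2]#[C:7]C(F)(F)F.CC(=O)N[CH:5]=[CH2:9]>>CC(=O)N[C@@H:5]1[N:1](C)[N:2]=[C:7](C(F)(F)F)[CH2:9]1`. The step drawn here, read from left to right, is a 1,3-dipolar cycloaddition of a nitrile imine to an alkene. Note to self: two bonds form, C7-C9 and N1-C5, and none breaks outright. C7-N2 drops to a double bond and C9-C5 drops to a single bond.

Now what sits where. The left-hand molecule is a short chain: a methyl group, N1, N2, C7, a trifluoromethyl group. N1 carries the methyl group and the formal negative charge. N2 carries the formal positive charge, has no substituent of its own, and is triple-bonded to C7. C7 carries the trifluoromethyl group. The right-hand molecule is an acetamide whose nitrogen bears one hydrogen and a vinyl group. In that vinyl group, C5 is the inner alkene carbon, bonded to the amide nitrogen and one hydrogen. C9 is the methylene end, with two hydrogens and no other substituent.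

The pairing as drawn: C7, with its trifluoromethyl group, meets the bare methylene end C9, and N1, with its methyl group, meets the amide-bearing C5. At the saddle point the reacting atoms form a ring of five atoms.

The product is a neutral five-membered ring, with both formal charges gone. C7 now bears the trifluoromethyl group, a double bond to N2 and a single bond to C9, which is a ring methylene. C5 is a stereocentre bearing the amide nitrogen, one hydrogen, N1 and C9.

Both barriers are electronic energies in the gas phase, counted from the complex of the two partners, on geometries from B3LYP-D3(BJ)/def2-SVP. From the separated molecules this step's barrier at B3LYP/def2-SVP reads 6.0 kcal/mol; they first bind to a complex 3.3 kcal/mol below them, and from that complex the barriers here are counted. One caution: in a basis of this size each partner borrows the other's basis functions once the two are close, which lowers the complex and the transition state by a few kcal/mol against the separated molecules (basis-set superposition). -1.2 kcal/mol: by so much this step's barrier moves from B3LYP/def2-SVP, 9.3 kcal/mol, to B3LYP-D3(BJ)/def2-SVP, 8.1 kcal/mol. In its class, 285 steps computed alike, the same change comes to -2.2 kcal/mol in the median and to between -3.2 kcal/mol and -1.2 kcal/mol in eight of ten: this step lies at the upper edge of that span. In eight of ten or more of these steps the class's median, added to the barrier at B3LYP/def2-SVP, gave the barrier at B3LYP-D3(BJ)/def2-SVP to within 1.0 kcal/mol: on a next step of the class computed alike allow for that much. On this step itself 9.3 kcal/mol with the median added gives 7.1 kcal/mol, 1.0 kcal/mol from the 8.1 kcal/mol at B3LYP-D3(BJ)/def2-SVP: within that allowance; without the median added the miss is 1.2 kcal/mol; this step is itself among the 285 steps counted.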